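Two bonds have to be made in `COC[C:7]#[N+:8][N-:5]C.C1C[C:9](=[O:4])C1>>COC[C:7]1=[N:8][N:5](C)[C:9]2(CCC2)[O:4]1`: C7-O4 and N5-C9. Neither molecule loses an atom, and nothing is broken outright. C7 carries the methoxymethyl group and is drawn triply bonded to N8, which bears a positive formal charge; N5 bears the methyl group and a negative formal charge. In the second molecule, C9 is the carbonyl carbon of a four-membered ring, with O4 doubly bonded to it. On the right of the arrow, C7-N8 is drawn as a double bond and O4-C9 drops to a single bond. C7, N8, N5, C9 and O4 make up a new five-membered ring, which shares C9 with the four-membered ring. The step drawn here, read from left to right, is a 1,3-dipolar cycloaddition of a nitrile imine to a carbonyl group.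

The saddle point of this step and the minima on both sides were optimised at B3LYP-D3(BJ)/def2-SVP in the gas phase. At the saddle point the reacting atoms form a ring of five atoms. Every other level is a single point on those optimised structures. How high is the barrier at the level of the optimisation? What does each other level give for this saddle point, and how far does each stand from the first value?

Unless something else is named, barriers are counted from the separated molecules and given in electronic energy, in the gas phase, at B3LYP-D3(BJ)/def2-SVP. The step has a 2.4 kcal/mol barrier in electronic energy above the separated molecules at B3LYP-D3(BJ)/def2-SVP in the gas phase. The first of the single points brings a 9.6 kcal/mol barrier in electronic energy above the separated molecules at B3LYP/def2-SVP//B3LYP-D3(BJ)/def2-SVP in the gas phase. Another basis set brings a 2.6 kcal/mol barrier in electronic energy above the separated molecules at B3LYP-D3(BJ)/6-31G(d)//B3LYP-D3(BJ)/def2-SVP in the gas phase. Another functional, with the basis set of the optimisation, brings a 2.0 kcal/mol barrier in electronic energy above the separated molecules at PBE0-D3(BJ)/def2-SVP//B3LYP-D3(BJ)/def2-SVP in the gas phase. That functional with a further basis set brings a 5.8 kcal/mol barrier in electronic energy above the separated molecules at PBE0-D3(BJ)/def2-TZVP//B3LYP-D3(BJ)/def2-SVP in the gas phase. The remaining single point brings a 4.5 kcal/mol barrier in electronic energy above the separated molecules at ωB97X-D/def2-SVP//B3LYP-D3(BJ)/def2-SVP in the gas phase.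

Now the reaction energies, in the same order of levels. The step from left to right carries a reaction energy of -49.6 kcal/mol in electronic energy between the separate, relaxed molecules of the two sides at B3LYP-D3(BJ)/def2-SVP in the gas phase. Then comes a reaction energy of -42.6 kcal/mol in electronic energy between the separate, relaxed molecules of the two sides at B3LYP/def2-SVP//B3LYP-D3(BJ)/def2-SVP in the gas phase, and next a reaction energy of -49.6 kcal/mol in electronic energy between the separate, relaxed molecules of the two sides at B3LYP-D3(BJ)/6-31G(d)//B3LYP-D3(BJ)/def2-SVP in the gas phase. The following pair consists of a reaction energy of -57.5 kcal/mol in electronic energy between the separate, relaxed molecules of the two sides at PBE0-D3(BJ)/def2-SVP//B3LYP-D3(BJ)/def2-SVP in the gas phase and a reaction energy of -52.5 kcal/mol in electronic energy between the separate, relaxed molecules of the two sides at PBE0-D3(BJ)/def2-TZVP//B3LYP-D3(BJ)/def2-SVP in the gas phase. The series closes with a reaction energy of -57.5 kcal/mol in electronic energy between the separate, relaxed molecules of the two sides at ωB97X-D/def2-SVP//B3LYP-D3(BJ)/def2-SVP in the gas phase.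

How far, then, does each barrier stand from the value at the level of the optimisation? At B3LYP-D3(BJ)/def2-SVP, in electronic energy, the D3(BJ) dispersion term lowers the barrier, counted from the separated molecules, by 7.2 kcal/mol. For the change of basis set, set against B3LYP-D3(BJ)/def2-SVP, B3LYP-D3(BJ)/6-31G(d)//B3LYP-D3(BJ)/def2-SVP moves the barrier, counted from the separated molecules, by 0.2 kcal/mol: the two values count as about the same; both barriers are in electronic energy in the gas phase. For the change of functional, set against B3LYP-D3(BJ)/def2-SVP, PBE0-D3(BJ)/def2-SVP//B3LYP-D3(BJ)/def2-SVP moves the barrier, counted from the separated molecules, by 0.4 kcal/mol: the two values count as about the same; both barriers are in electronic energy in the gas phase. Next in the series, set against B3LYP-D3(BJ)/def2-SVP, PBE0-D3(BJ)/def2-TZVP//B3LYP-D3(BJ)/def2-SVP raises the barrier, counted from the separated molecules, by 3.4 kcal/mol; both barriers are in electronic energy in the gas phase. For the remaining single point, set against B3LYP-D3(BJ)/def2-SVP, ωB97X-D/def2-SVP//B3LYP-D3(BJ)/def2-SVP raises the barrier, counted from the separated molecules, by 2.1 kcal/mol; both barriers are in electronic energy in the gas phase.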